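The bonds to make and break stand on the labelled atoms of this drawing: `C1[CH:3]=[CH:6][CH:4]=[CH:9]1.CC[CH:2]=[S:1]>>CC[C@H:2]1[C@H:3]2C[C@H:9]([CH:4]=[CH:6]2)[S:1]1`. The step drawn here, read from left to right, is a hetero-Diels-Alder reaction of a diene with a thiocarbonyl compound. On the left stand cyclopentadiene, `[CH:6]1=[CH:3]C[CH:9]=[CH:4]1`, a five-membered ring with double bonds at C3-C6 and C4-C9, and propanethial, `CC[CH:2]=[S:1]`, with its carbon-sulfur double bond at C2-S1. On the right stands a single bridged bicycle, `CC[C@@H:2]1[S:1][C@H:9]2[CH:4]=[CH:6][C@@H:3]1C2`. The new bond C3-C2 links one end of the diene to the thiocarbonyl carbon, and the new bond C9-S1 links the other end of the diene to sulfur. C3-C6, C4-C9 and C2-S1 each drop to a single bond, and C6-C4 rises to a double bond. The six-membered ring of the product runs through C2, C3, C6, C4, C9 and S1, and the methylene carbon of the diene bridges C3 and C9. C2 carries the ethyl group and one hydrogen, C3 and C9 carry one hydrogen each, and S1 is bonded to C2 and C9. All energies are electronic energies in the gas phase; one set of geometries, optimised at B3LYP-D3(BJ)/def2-SVP, serves both levels; each reaction energy is taken between the separate, relaxed molecules of the two sides. This step's reaction energy reads -30.4 kcal/mol at B3LYP-D3(BJ)/def2-SVP and -32.6 kcal/mol at ωB97M-V/def2-TZVP: the reaction energy shifts by -2.2 kcal/mol. For this class (160 counted steps), the shift has a median of -3.8 kcal/mol, eight of ten from -5.9 kcal/mol to -1.6 kcal/mol; among those counted, this step lies inside that span. With a further step of this class in hand, its reaction energy at B3LYP-D3(BJ)/def2-SVP less 3.8 kcal/mol stands for the one at ωB97M-V/def2-TZVP, usually to within 2.2 kcal/mol, as far as that span reaches from the median; the margin is on the shift between the two levels alone, not on how accurate either level is; a margin of more than half the median (2.2 kcal/mol on 3.8 kcal/mol) leaves the sign of the shift settled in eight cases of ten and its size open between -5.9 kcal/mol and -1.6 kcal/mol: what carries over is which way, not how far. Applied to this step, the rule turns -30.4 kcal/mol into -34.2 kcal/mol (less 3.8 kcal/mol); the value computed at ωB97M-V/def2-TZVP is -32.6 kcal/mol, 1.6 kcal/mol away, inside the margin; if the 3.8 kcal/mol is left out, the gap comes to 2.2 kcal/mol.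

How often such an estimate holds was counted on some computed cases of the class; for further cases it may hold less often.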